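`[Pd+:5]<-1([CH2:6][CH2:1]c2c(cc(c(c2)S(=O)(Nc2cccnc2)=O)OC)C)<-[P:3](C(C)C)(C(C)C)CC[P:4]1(C(C)C)C(C)C`

Both sides of this step keep P3 and P4 on Pd5, and C1 keeps its aryl ring with the methyl, the methoxy group and the sulfonamide, whose nitrogen carries a pyridine ring. The step is `[Pd+:5]<-1([CH2:6][CH2:1]c2c(cc(c(c2)S(=O)(Nc2cccnc2)=O)OC)C)<-[P:3](C(C)C)(C(C)C)CC[P:4]1(C(C)C)C(C)C>>[PdH+:5]<-1<-2(<-[P:3](CC[P:4]1(C(C)C)C(C)C)(C(C)C)C(C)C)<-[CH:1](c1c(cc(OC)c(S(=O)(=O)Nc3cccnc3)c1)C)=[CH2:6]2`. What happens here is the loss of a beta hydrogen from a cationic palladium alkyl to the metal. At the start Pd5 carries bis(diisopropylphosphino)ethane. Both energies and geometries were produced by a neural network potential named OrbMol v2. An arrow shows a ligand atom that lends electrons to the metal, and neighbouring carbons with arrows are held side-on as one unit. It is not drawn, but at the start H1 and C1 are already held by Pd5, an agostic contact. As drawn, Pd5-H1 forms, and C1-H1 breaks; C1 joins Pd5 as part of the bound alkene. This is a single step of the cycle, from a complex taken as formed. The whole is a cation with one charge, taken without a counterion.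

A forecaster, given the drawing, the type of step and a note on the start and no number, took the agostic contact to be strong, since the electron-poor cationic centre held the benzylic C1-H1 bond tightly in the vacant site. It reasoned that much of the approach had already been paid for, that the step was mainly a short slide of H1 from C1 to Pd5, and that no ligand had to leave, which pointed to a small barrier. It judged that the isopropyl groups added some crowding but changed little, the bite being fixed, and that the remote sulfonamide acted mostly through electrostatics. The aryl group on C1 seemed helpful, as the ring conjugated with the developing alkene and supported positive character at the benzylic carbon, although the ortho methyl twisted it somewhat. At the end it saw H1 opposite P4, a poor pairing of strongly donating partners, and it placed the hydride-alkene complex a little above the agostic form, with the aryl conjugation limiting the penalty. It took the saddle point to be late, with the bond from Pd5 to H1 almost fully formed and C1-H1 well stretched.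

The calculation follows H1 from C1 to Pd5. C1-H1 is 1.19 Å at the outset and 1.69 Å at the top, and at the top Pd5-H1 is 1.59 Å, at the finish 1.57 Å. The guess for C1-H1 in the transition state, 1.47 Å, turned out 0.22 Å too short, and the guess for Pd5-H1 at the saddle point, 1.63 Å, turned out 0.04 Å too long. Pd5-C1 moves from 2.32 Å at the outset to 2.28 Å at the top, and at the outset Pd5-C6 is 2.04 Å, at the top 2.16 Å, at the finish 2.28 Å. C6-C1 goes from 1.50 Å at the outset to 1.41 Å at the top and to 1.37 Å at the finish. At the top Pd5-P3 stands at 2.29 Å; it is 2.35 Å at the outset and 2.25 Å at the finish, and Pd5-P4 is 2.34 Å at the top, against 2.26 Å at the outset and 2.38 Å at the finish. At the start C6 stands across Pd5 from P3, at the end the former H1 from P4, and no rearranged form was computed. OrbMol v2 was fitted to ωB97M-V/def2-TZVPD; a small network trained at that level on similar steps corrected its electronic energies. The electronic energies include no zero-point energy, while a hydrogen moves in this step. Barriers start from the first minimum, as gas-phase electronic energy, if nothing else is said. The step needs a climb of 4.8 kcal/mol in electronic energy to the saddle point. One starting conformer lies behind the barrier. For the barrier in electronic energy the forecast came to 4.5 kcal/mol, 0.3 kcal/mol too low. The step ends 2.5 kcal/mol above its start in electronic energy, and the guess of 2.5 kcal/mol for end minus start in electronic energy met the computed value. The step also carries a free energy barrier of 5.1 kcal/mol at 298 K and one atmosphere (low modes after Grimme), and in free energy at 298 K the end lies at 3.2 kcal/mol against the start. The correction enters the electronic energy only, and the thermal terms are the potential's own. One barrier of the step, forward or back, is near the error of the method.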